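Start at the reactant end of the path, with every bond still as drawn. On one side stands `[CH2:7]=[O+:8][O-:1]`, on the other `Fc1ccc(CCCC[OH:5])cc1`. The carbonyl oxide is a chain of three heavy atoms: the methylene carbon C7 is double-bonded to O8, which carries the formal plus charge, and O8 is joined to O1, which carries the formal minus charge. The alcohol has a benzene ring with fluorine on one carbon and, opposite it on the ring, a chain of four methylene groups that ends in the oxygen O5, and O5 bears the hydrogen H5.

The reaction to read is `[CH2:7]=[O+:8][O-:1].Fc1ccc(CCCC[OH:5])cc1>>Fc1ccc(CCCC[O:5][CH2:7][O:8][OH:1])cc1`. As drawn, from left to right, this step is an addition of the O-H bond of a single water or alcohol molecule across a carbonyl oxide, computed in the gas phase.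

Compare the two sides atom by atom, as you would with any scheme in a notebook. In the drawn product, C7 carries O5 and O8, and H5 has moved from O5 to O1. The ring, the fluorine and the chain stand on both sides as drawn. That leaves a short list of bonds to keep an eye on. C7-O5 is a new bond. O1-H5 is a new bond. O5-H5 breaks. In the drawing C7-O8 drops to a single bond, and the formal charges on O8 and O1 are gone.

Three things stay open from the drawing alone: where the top of the climb stands, how high it is, and how the bonds move relative to each other. A word on the ground rules: here the level is B3LYP-D3(BJ)/def2-SVP in the gas phase, energies are told in electronic energy and a barrier is measured from the complex of the two partners, save where something else is named. Likewise, the bond orders are of Wiberg's kind, in the IAO basis.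

Where does the transition state lie along the stretch in which the bonds change? 25% of the stretch of the path in which the bonds change lies before the transition state. Watch C7, O5, O1 and H5 next. 25% of the way along the stretch of the path in which the bonds change, the electronic energy at B3LYP-D3(BJ)/def2-SVP in the gas phase lies 2.3 kcal/mol above the complex of the two partners; C7-O5 measures 2.05 Å (bond order 0.31), O1-H5 measures 1.65 Å (0.18), O5-H5 measures 1.02 Å (0.70).

How high is the barrier? In the calculation the climb comes out as a barrier of 2.3 kcal/mol at B3LYP-D3(BJ)/def2-SVP in the gas phase, in electronic energy, above the complex of the two partners. Beside it stands a barrier of 1.8 kcal/mol at ωB97M-V/def2-TZVP//B3LYP-D3(BJ)/def2-SVP in the gas phase, in electronic energy, above the complex of the two partners.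

How far have the three bonds that form and break come at the transition state? The three forming and breaking bonds have made 16% of their change in bond order at the transition state, on average: by that measure (under 40% early, over 60% late) it is early; where it lies on the way, in per cent of the stretch, is another measure.

Do O1-H5 and O5-H5 change together or one after the other? Along the path O1-H5 and O5-H5 change together.

And where does C7-O5 stand against O5-H5 at the transition state? At the transition state, O5-H5 is less advanced than C7-O5. The path runs in two stages through a single transition state, with no minimum between them.

Now look once more at C7-O5, O1-H5 and O5-H5. 97% of the way along the stretch of the path in which the bonds change, the electronic energy at B3LYP-D3(BJ)/def2-SVP in the gas phase lies 36.5 kcal/mol below the complex of the two partners; C7-O5 measures 1.41 Å (bond order 0.97), O1-H5 measures 0.98 Å (0.79), O5-H5 measures 1.83 Å (0.07).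

The path goes on beyond the point at 97% of that stretch: the energy there is still 4.1 kcal/mol above the minimum at the product end of the path. For the whole step the calculation gives a reaction energy of -40.6 kcal/mol at B3LYP-D3(BJ)/def2-SVP in the gas phase, in electronic energy, between the minima at the two ends of the path.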